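`[CH2:3]=[N+:2]=[N-:7].FC(F)(F)[C:6]#[N:9]>>FC(F)(F)[C:6]1=[N:9][N:7]=[N:2][CH2:3]1`

`C[CH:3]=[N+:2]=[N-:7].FC(F)(F)[C:6]#[N:9]>>C[C@H:3]1[N:2]=[N:7][N:9]=[C:6]1C(F)(F)F`

The two reactions shown share their class: either one, taken from left to right as drawn, is a 1,3-dipolar cycloaddition of a diazo compound to a cyano group.

In both the hydrogen member and the methyl member, the left-hand side holds two molecules. One is the diazo compound, in which C3 is doubly bonded to N2 and N2 doubly bonded to N7, with a positive formal charge on N2 and a negative one on N7. The other carries a trifluoromethyl group on C6, and C6 is triple-bonded to N9. The right-hand side of each reaction holds one molecule, a five-membered ring of C3, N2, N7, N9 and C6, free of formal charges. Two bonds are new there: C3-C6 and N7-N9. No connection between atoms is gone. C3-N2 drops to a single bond, and C6-N9, triple on the left-hand side, is a double bond in the ring. The one group that is changed stands on C3: the hydrogen member has a hydrogen atom in that position, and the methyl member has a methyl group. On the left-hand side this group sits on the carbon end of the diazo compound; on the right-hand side it sits on the ring atom C3. On both sides, then, it stands directly on an atom whose bonds change. In the methyl member, the ring atom C3 is drawn with a defined configuration.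

A difference of 1.0 kcal/mol or less is too close to call; above that, the lower reaction energy is the more negative or less positive one; the structures of reactants and products were optimised once, in the gas phase, and both media use them; for both members the reaction energy is taken between the separate, relaxed molecules of the two sides, right-hand side less left-hand side; the reaction energies compared are electronic ones, from the single level B3LYP-D3(BJ)/def2-SVP.

In the gas phase the reaction energy of the hydrogen member is -18.9 kcal/mol and that of the methyl member -21.5 kcal/mol, so that the methyl member lies 2.6 kcal/mol lower.

The hydrogen member's reaction energy in a conductor-like polarizable continuum model of toluene amounts to -20.8 kcal/mol, the methyl member's to -23.1 kcal/mol, so that the methyl member lies 2.3 kcal/mol lower.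

Run the methyl member's reaction forwards and the hydrogen member's backwards, on paper: the energy of that exchange is the methyl member's reaction energy less the hydrogen member's.

The shifts from the gas phase to the conductor-like model of toluene are -1.9 kcal/mol (the hydrogen member) and -1.6 kcal/mol (the methyl member): the difference goes from -2.6 kcal/mol to -2.3 kcal/mol, a change of 0.3 kcal/mol.

For this class the count runs over 47 pairs, which draw on 39 reactions: the median sizes are 0.8 kcal/mol for the shift of a reaction energy and 0.5 kcal/mol for the change of a difference; in eight pairs out of ten the change stays at 1.3 kcal/mol or less; ranking is possible in the gas phase for 38 pairs: in the conductor-like model of toluene the ranking comes out the same in 29, opposite in none, too close to call in 9; that count includes this pair.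

Looking ahead to the next pair of this class, carry the difference in the gas phase over unchanged; eight times out of ten the difference in the conductor-like model of toluene lies within 1.3 kcal/mol of that; in 29 of the 38 ranked pairs the lower member stays the same; one reaction energy alone shifts by 0.8 kcal/mol in the median, more than the 0.5 kcal/mol of a difference but short of double; whether the continuum model is right in itself, these counts do not say.

This pair's own difference changes by 0.3 kcal/mol between the two settings, within the rule's 1.3 kcal/mol; the ranking is the same both times: the methyl member lies lower in the gas phase and in the conductor-like model of toluene.

How often such an estimate holds was counted on some computed cases of the class; for further cases it may hold less often.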